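In `C[C:8](=[O:5])[N:3](C)[Si:4](C)(C)CC#N>>C/[C:8]([O:5][Si:4](C)(C)CC#N)=[N:3]\C`, Si4-O5 forms. Si4-N3 breaks in the same step. The step drawn here, read from left to right, is a 1,3-shift of a silyl group from nitrogen to oxygen. The reactant is an amide of acetic acid whose nitrogen carries a methyl group and a silyl group. C8 is the carbonyl carbon: it bears a methyl group, a double bond to O5 and a single bond to N3. N3 has three substituents, namely C8, a methyl group and Si4. Besides N3, Si4 bears two methyl groups and a cyanomethyl group, whose methylene carbon links the silicon to the cyano group. O5 has a single bonding partner in the reactant, C8, and it is the atom that receives the silyl group. N3, C8 and O5 form a chain with Si4 attached at one end, and the silyl group passes from that end to the other with its three remaining substituents unchanged. The drawn order of two further bonds also changes: N3-C8 rises to a double bond, and C8-O5 drops to a single bond. The product is a silyl imidate, in which O5 now bears C8 and Si4, and N3 bears C8 and its methyl group. The new double bond is drawn with a defined geometry, with the methyl groups on N3 and C8 cis to each other. No ring is drawn on either side of the arrow. The geometries come from B3LYP-D3(BJ)/def2-SVP; the barriers, electronic energies in the gas phase, count from the reactant at its lowest located minimum. From B3LYP/def2-SVP to B3LYP-D3(BJ)/def2-SVP this step's barrier goes from 14.6 kcal/mol to 15.6 kcal/mol: by +1.0 kcal/mol. Eight of ten of the 137 steps of its class computed alike show a move between +0.6 kcal/mol and +1.5 kcal/mol, with a median of +1.0 kcal/mol: this step lies inside that span. For a next step of this class computed alike: add the class's median to the barrier at B3LYP/def2-SVP and allow for 0.5 kcal/mol: in eight of ten or more of these steps the sum lay that near the barrier at B3LYP-D3(BJ)/def2-SVP. For this step too the sum came within the allowance: 15.6 kcal/mol, 0.0 kcal/mol from its barrier at B3LYP-D3(BJ)/def2-SVP; without the median added the miss is 1.0 kcal/mol; this step is itself among the 137 steps counted.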